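Question: how does `O=[c:1]1[cH:7][cH:3][nH:8][cH:4][n:2]1` give the products `C#C` and `N=CN=C=O` in one step, what does the transition state look like, and what does the step cost?

Two ring bonds have to be given up: C1-C7 breaks, and C3-N8 breaks. With labels the step is `O=[c:1]1[n:2][cH:4][nH:8][cH:3][cH:7]1>>[CH:7]#[CH:3].O=[C:1]=[N:2][CH:4]=[NH:8]`. The reactant is a six-membered ring. C1 carries the carbonyl oxygen and is bonded to N2 and C7. N8 carries a hydrogen and is bonded to C4 and C3. C3 and C7 each carry one hydrogen and are bonded to each other; in the product they make up the two-carbon molecule, in which C7-C3 is drawn as a triple bond. The other four ring atoms, C1, N2, C4 and N8, remain as one chain with the oxygen on C1. The reacting atoms form a ring of six atoms at the transition state. What is open: how long are the two breaking bonds at the saddle point, how far has each come, and how high is the barrier?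

The data set of Grambow, Pattanaik and Green gives the saddle point and the energies at B97-D3/def2-mSVP: electronic energies in the gas phase, each side as the set optimised it, the molecules of a side together as one complex. Ours, at B3LYP-D3(BJ)/def2-SVP on the set's geometries, are the bond orders (Wiberg, IAO basis), the IAO charges and any energy named at that level. The set checked that the motion of the imaginary mode fits the bonds that change, and it reports no path followed down from the saddle point.

The optimised reactant has a C1-C7 distance of 1.47 Å in the reactant and a C3-N8 distance of 1.38 Å. The saddle point shows C1-C7 at 2.11 Å and C3-N8 at 2.21 Å at the transition state. On what is left of the two bonds: the bond order of C1-C7 at the transition state, 0.30, and that of C3-N8, 0.25, are about the same. On how far each has come: C1-C7 stands at 72% of its change in bond order at the transition state, and C3-N8 stands at 80% of its change in bond order. How much multiple-bond character does the two-carbon unit have there? The calculation finds C7-C3 with a bond order of 2.55. Which side does this structure look like? On that point, the saddle point is late.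

Now the energies. The climb comes out as a barrier above the reactant that comes to 74.8 kcal/mol. Comparing the two sides yields a 56.1 kcal/mol reaction energy. For the way back the computed value is an 18.8 kcal/mol reverse barrier above the products' complex.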